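Start with the frontier orbitals of the two molecules in `CC(C)/[CH:6]=[S+:9]/[O-:3].C/[CH:8]=[CH:7]\CC#N>>CC(C)[C@@H:6]1[S:9][O:3][C@H:7](CC#N)[C@@H:8]1C`. Who is who? Partner A is `CC(C)/[CH:6]=[S+:9]/[O-:3]`, which bears O3, C6 and S9, and partner B is `C/[CH:8]=[CH:7]\CC#N`, which bears C7 and C8. Partner A brings the HOMO of partner A at -6.7 eV at B3LYP-D3(BJ)/def2-SVP and the LUMO of partner A at -1.9 eV at B3LYP-D3(BJ)/def2-SVP. Partner B brings the HOMO of partner B at -7.4 eV at B3LYP-D3(BJ)/def2-SVP and the LUMO of partner B at -0.2 eV at B3LYP-D3(BJ)/def2-SVP. You can pair these orbitals in two ways, so which pairing has the narrower gap? The gap from the HOMO of partner B to the LUMO of partner A at B3LYP-D3(BJ)/def2-SVP, 5.5 eV, is smaller than the gap from the HOMO of partner A to the LUMO of partner B at B3LYP-D3(BJ)/def2-SVP, 6.4 eV.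

Now turn to the drawing. The step drawn here, read from left to right, is a 1,3-dipolar cycloaddition of a sulfine (a thiocarbonyl oxide) to an alkene. This sulfine has two forms, and this step starts from the one with the larger group on carbon across from the oxygen; its barrier and reaction energy count from that form alone.

What has to change? Two bonds form, C6-C8 and O3-C7. C6-S9 drops to a single bond, and so does C8-C7. The product holds a ring of five atoms: C6, S9, O3, C7 and C8. Which groups sit on the reacting atoms? C6 bears the isopropyl group, C8 a methyl group, and C7 a methylene end that carries the cyano group. Do the bonds change in one stage or in two, and how far have they come at the saddle point?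

Take the lengths next. The calculation finds 2.21 Å for C6-C8 and 2.16 Å for O3-C7 at the transition state. Compare the other end of the path, with a C6-C8 distance of 1.55 Å at the product end of the path and an O3-C7 distance of 1.42 Å.

You need the bond orders as well. Charges are IAO charges and bond orders are Wiberg bond orders in the IAO basis, at B3LYP-D3(BJ)/def2-SVP. How far has each new bond come? C6-C8 has made 40% of its change in bond order at the transition state, and O3-C7 has made 33% of its change in bond order. What about the bonds already present? The optimised structure has C6-S9 with a bond order of 1.29, C8-C7 with a bond order of 1.49 and S9-O3 with a bond order of 1.13. For the two forming bonds you get a synchronicity of 0.90 at the transition state. Where does this structure lie between the two ends? The saddle point is early, and along the path the bonds change in one stage.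

Which partner gives electrons? Partner B has given up 0.08 e of charge at the transition state, and partner A has taken up 0.08 e of charge at the transition state.

Now for the energies. Unless something else is named, an energy here is an electronic energy with zero-point energy at PBE0-D3(BJ)/def2-TZVP on geometries from B3LYP-D3(BJ)/def2-SVP in the gas phase and a barrier is counted from the complex of the two partners. What does it cost to bend each partner into shape? The electronic distortion energy of partner A at B3LYP-D3(BJ)/def2-SVP in the gas phase, 14.6 kcal/mol, is larger than that of partner B, 8.6 kcal/mol. What do the bent partners get back from each other? The calculation puts this at an electronic interaction energy of -15.8 kcal/mol between the two distorted partners at the transition state at B3LYP-D3(BJ)/def2-SVP in the gas phase.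

How high is the climb? This step has a 21.4 kcal/mol barrier at PBE0-D3(BJ)/def2-TZVP//B3LYP-D3(BJ)/def2-SVP in the gas phase, in electronic energy with zero-point energy, above the complex of the two partners. And where does it end? The step closes with a reaction energy of -23.6 kcal/mol at PBE0-D3(BJ)/def2-TZVP//B3LYP-D3(BJ)/def2-SVP in the gas phase, in electronic energy with zero-point energy, between the minima at the two ends of the path.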